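`CC(=O)OC[C@:1]1(C(F)(F)F)[CH2:3][C:9](=O)[O:5]1`

One change only: the group on C1. The acetoxymethyl member is `CC(=O)OC[C@:1]1(C(F)(F)F)[CH2:3][C:9](=O)[O:5]1`, the 4-nitrophenyl member is `O=[C:9]1[CH2:3][C@@:1](c2ccc([N+](=O)[O-])cc2)(C(F)(F)F)[O:5]1`, and the rest of the two structures is identical. Both reactants hold a four-membered ring with a carbonyl group in it and a trifluoromethyl group on one ring carbon, and that ring carbon is also where the varied group sits. Reading off the drawing: C3-C1 breaks, O5-C9 breaks, C3-C9 rises to a double bond and C1-O5 rises to a double bond, so the ring opens into a trifluoromethyl ketone and `C=C=O`. The varied group therefore stands directly on an atom that loses a bond.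

Open questions for myself. How high is each barrier? What happens at C3-C1 when the group on C1 is swapped, and what happens at O5-C9, on the opposite side of the ring? How evenly do the two bonds go? Where does each step end?

Energies first. What follows is electronic energy at ωB97M-V/def2-TZVP on geometries from B3LYP-D3(BJ)/def2-SVP in the gas phase wherever nothing else is named, with each barrier counted from the reactant at its lowest located minimum. Across the pair, going from the acetoxymethyl member to the 4-nitrophenyl member raises the barrier in electronic energy above the reactant at its lowest located minimum at ωB97M-V/def2-TZVP//B3LYP-D3(BJ)/def2-SVP in the gas phase by 3.2 kcal/mol, from 54.3 kcal/mol to 57.5 kcal/mol. A second pair of barriers belongs in these notes too: the barrier in electronic energy above the reactant at its lowest located minimum at B3LYP-D3(BJ)/def2-SVP in the gas phase for the acetoxymethyl member, 54.5 kcal/mol, is higher than that for the 4-nitrophenyl member, 53.1 kcal/mol.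

Now the transition states, one bond at a time. The varied group stands on C1. The bond to look at next is C3-C1, and the calculation finds that C3-C1 at the transition state of the acetoxymethyl member, 1.84 Å, is shorter than that bond at the transition state of the 4-nitrophenyl member, 2.12 Å. Then the other breaking bond: O5-C9 at the transition state of the acetoxymethyl member, 2.27 Å, is longer than that bond at the transition state of the 4-nitrophenyl member, 1.92 Å.

Next, how far the bonds have changed, and a convention to keep in mind for that: by bond order is meant the Wiberg bond order in the IAO basis, at B3LYP-D3(BJ)/def2-SVP. Taking the acetoxymethyl member alone, O5-C9 is further along than C3-C1 at the transition state of the acetoxymethyl member. Over both breaking bonds in each member, the mean share of their change in bond order that the two breaking bonds have made at the transition state of the acetoxymethyl member, 63%, and that at the transition state of the 4-nitrophenyl member, 63%, are about the same. How evenly do the two bonds change? In the computed structures, the synchronicity at the transition state of the 4-nitrophenyl member, 0.94, is larger than that at the transition state of the acetoxymethyl member, 0.68. As for the place on the path, the transition state is late in both members.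

Now the separated products: the reaction energy in electronic energy between the separate, relaxed molecules of the two sides at ωB97M-V/def2-TZVP//B3LYP-D3(BJ)/def2-SVP in the gas phase for the 4-nitrophenyl member, 32.9 kcal/mol, is lower than that for the acetoxymethyl member, 36.0 kcal/mol.

Which distance at the transition state goes with the barrier in this pair?

In this pair the lower barrier in electronic energy above the reactant at its lowest located minimum at ωB97M-V/def2-TZVP//B3LYP-D3(BJ)/def2-SVP in the gas phase goes with the longer O5-C9 distance at the transition state.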